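`C/[N:4]=[C:9](C)/[C:1](C)=[CH:3]/N`

Methyl groups sit on N4, C9 and C1 of the open chain `C/[N:4]=[C:9](C)/[C:1](C)=[CH:3]/N`, and an amino group and one hydrogen sit on C3; the product as drawn is `C[N:4]1[C:9](C)=[C:1](C)[C@@H:3]1N`. A carbon-nitrogen bond forms, a carbon-carbon single bond becomes a double bond, a carbon-carbon double bond becomes a single bond and a carbon-nitrogen double bond becomes a single bond: this step and the other members of its class, steps that start from one molecule, taken from a public data set and computed anew, share this pattern of bonds. For the class it counts which bonds change and which of them share an atom, nothing else in the molecule; no member has more than 9 non-hydrogen atoms. The reactant is one neutral molecule whose backbone runs from N4 through C9 and C1 to C3. N4 and C9 share a double bond, C9 and C1 a single bond, and C1 and C3 a double bond. N4 and C3 stand at the two ends of this backbone, and the amino group is attached at the carbon end. The product is an isomer of the reactant, neutral as well. C3-N4 forms and joins the two ends. In the same step C1-C3 drops to a single bond, C9-N4 drops to a single bond, and C9-C1 rises to a double bond. The new ring has four members, one nitrogen and three carbons. N4 now bears three single bonds, and C3, a stereocentre as drawn, bears the amino group, one hydrogen, N4 and C1. Measured from the minimum at the reactant end of the path, the two barriers share one level, B3LYP-D3(BJ)/def2-SVP in the gas phase, which also gave geometries and harmonic frequencies; in this class one molecule passes through the saddle point. Vibrations keep half a quantum each even at absolute zero: the zero-point energy; its change on the way to the saddle point goes into the barrier. This step's barrier: 31.2 kcal/mol in electronic energy, 30.5 kcal/mol with zero-point energy; the correction is -0.7 kcal/mol. 212 steps of the class are counted: their median correction is -1.3 kcal/mol, and four of five run from -2.0 kcal/mol to -0.8 kcal/mol; this step's correction lies over that range. An estimate for a further step of the class: its electronic barrier with 1.3 kcal/mol taken off, give or take 0.7 kcal/mol; at least four counted steps in five bear that out. Applied here the rule yields 29.9 kcal/mol, the calculation 30.5 kcal/mol; that leaves 0.6 kcal/mol, which is inside the margin; the margin is the greater distance from the median to an end of the range, so a step past the end nearer the median may still fall inside it.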